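`C=C[C:2]#[N+:1][O-:3].COC[CH:5]=[S:4]`

Two bonds have to be made, C2-S4 and O3-C5, in the step `C=C[C:2]#[N+:1][O-:3].COC[CH:5]=[S:4]>>C=C[C:2]1=[N:1][O:3][C@H:5](COC)[S:4]1`. No bond is drawn as cut. S4-C5 drops to a single bond. C2-N1 is drawn triple on the left and double on the right, and N1-O3 is drawn single on both sides. The step drawn here, read from left to right, is a 1,3-dipolar cycloaddition of a nitrile oxide to a thiocarbonyl group.

On the left stand two molecules. In one, C2 is bonded to a vinyl group and triply to N1, and N1, with a formal positive charge, carries O3, with a formal negative charge. In the other, C5 carries one hydrogen and a methoxymethyl group and is doubly bonded to S4. S4 has C5 as its one bonded neighbour on the left and is bonded to both C2 and C5 on the right. O3 is bonded to N1 alone on the left and to both N1 and C5 on the right. The product `C=C[C:2]1=[N:1][O:3][C@H:5](COC)[S:4]1` has a ring of five atoms. Read round that ring from C2, the sequence is N1, O3, C5, S4 and back to C2. N1 and O3 are neutral as drawn there, and the vinyl group and the methoxymethyl group stand unchanged on C2 and C5.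

The account of this step runs through distances, bond orders and energies along the path. By bond order is meant the Wiberg bond order in the IAO basis, by charge the IAO charge. Barriers are counted from the complex of the two partners; unless something else is named they are given in electronic energy, in the gas phase, at B3LYP-D3(BJ)/def2-SVP. The path runs in one stage.

The atoms to look at on the way from the reactant end are C2, S4, O3 and C5. At 27% of the stretch of the path in which the bonds change the electronic energy at B3LYP-D3(BJ)/def2-SVP in the gas phase is 5.5 kcal/mol above the complex of the two partners, with C2-S4 at 2.59 Å (bond order 0.16), O3-C5 at 2.42 Å (0.15).

Where does the transition state lie? The transition state lies at 36% of the stretch of the path in which the bonds change.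

How high does it stand? The calculation finds a barrier in electronic energy above the complex of the two partners at B3LYP-D3(BJ)/def2-SVP in the gas phase that comes to 6.1 kcal/mol. Beside it stands a barrier in electronic energy above the complex of the two partners at ωB97M-V/def2-TZVP//B3LYP-D3(BJ)/def2-SVP in the gas phase that comes to 7.2 kcal/mol.

How far have the bond changes come at that point? Judged by how far the bond changes have come at the transition state, 24% on average (under 40% early, over 60% late), the transition state is early; the per cent of the stretch says where it lies on the way, which is another measure.

C2, S4, O3 and C5 are the atoms to read once more. At 100% of the stretch of the path in which the bonds change the electronic energy at B3LYP-D3(BJ)/def2-SVP in the gas phase is 32.6 kcal/mol below the complex of the two partners, with C2-S4 at 1.87 Å (bond order 0.97), O3-C5 at 1.50 Å (0.89).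

The point at 100% of that stretch is not the path's end: its energy stands 3.7 kcal/mol above the minimum at the product end of the path. The step has a -36.3 kcal/mol reaction energy in electronic energy between the minima at the two ends of the path at B3LYP-D3(BJ)/def2-SVP in the gas phase. With the geometries unchanged, a better level, ωB97M-V/def2-TZVP, gives this step a reaction energy of -45.8 kcal/mol.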